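Three bonds have to change in `C[N+:4](C)(C)[N-:1][C:3](=[O:6])[c:9]1cccc(Cl)c1>>C[N:4](C)C.Clc1ccc[c:9]([N:1]=[C:3]=[O:6])c1`: C9-N1 forms, C9-C3 breaks and N1-N4 breaks. As drawn, from left to right, this step is a Curtius-type rearrangement of an N-acyl aminimide, the carbon group passing from the acyl carbon to nitrogen as the tertiary amine leaves. In the reactant `C[N+:4](C)(C)[N-:1][C:3](=[O:6])[c:9]1cccc(Cl)c1`, N4 carries three methyl groups and a formal positive charge, and it is bonded to N1, which carries a formal negative charge. N1 is in turn bonded to the carbonyl carbon C3, C3 is double-bonded to O6, and C3 is also bonded to C9, a carbon of a benzene ring that bears a chlorine atom. C9 and N1 are both bonded to C3, so C9 passes from C3 to the neighbouring atom N1. On the product side stand two molecules: the tertiary amine `C[N:4](C)C`, which holds N4, and `[O:6]=[C:3]=[N:1][c:9]1cccc(Cl)c1`, in which N1 is bonded to C9 and C3. Both are drawn with no formal charge. N1 ends with C9 and C3 as its only neighbours, and N4 keeps its three methyl groups. As drawn, C3-N1 rises to a double bond. What the structures leave open is the height of the path and the timing of the three bonds.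

The path now has to be followed from the reactant end to the product end. What follows is electronic energy at B3LYP-D3(BJ)/def2-SVP in the gas phase wherever nothing else is named, with each barrier counted from the minimum at the reactant end of the path. By bond order is meant the Wiberg bond order in the IAO basis. The path runs in one stage. The atoms to look at are C9, which has to reach N1, C3, which has to let go of C9, and N4, which has to leave N1. In the calculation, at 26% of the stretch of the path in which the bonds change the electronic energy at B3LYP-D3(BJ)/def2-SVP in the gas phase is 29.3 kcal/mol above the minimum at the reactant end of the path, with C9-N1 at 2.10 Å (bond order 0.14), C9-C3 at 1.57 Å (0.80), N1-N4 at 1.93 Å (0.57).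

Where does the transition state lie? The transition state comes at 42% of the stretch of the path in which the bonds change. Judged by how far the bond changes have come at the transition state, 49% on average (under 40% early, over 60% late), the transition state is central; the per cent of the stretch says where it lies on the way, which is another measure. At the transition state, C9-N1 is less advanced than N1-N4, and N1-N4 is further along than C9-C3 at the transition state. How high is that transition state above the reactant end? The calculation gives a barrier in electronic energy above the minimum at the reactant end of the path at B3LYP-D3(BJ)/def2-SVP in the gas phase that comes to 36.1 kcal/mol. Beside it stands a barrier in electronic energy above the minimum at the reactant end of the path at ωB97M-V/def2-TZVP//B3LYP-D3(BJ)/def2-SVP in the gas phase that comes to 39.8 kcal/mol.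

Does N1-N4 change together with the two bonds at C9, or one after the other? Along the path N1-N4 changes before C9-N1, and along the path C9-C3 lags behind N1-N4. On the scale of the path, N1-N4 is half changed at 31% of the stretch of the path in which the bonds change, C9-N1 is half changed at 50% of that stretch and C9-C3 is half changed at 49% of that stretch.

The same three bonds, C9-N1, C9-C3 and N1-N4, are the ones to read once more. At 99% of the stretch of the path in which the bonds change the electronic energy at B3LYP-D3(BJ)/def2-SVP in the gas phase is 4.5 kcal/mol below the minimum at the reactant end of the path, with C9-N1 at 1.43 Å (bond order 0.96), C9-C3 at 2.12 Å (0.05), N1-N4 at 2.71 Å (0.01). The point at 99% of that stretch is not the path's end: its energy stands 22.7 kcal/mol above the minimum at the product end of the path. The step has a reaction energy in electronic energy between the minima at the two ends of the path at B3LYP-D3(BJ)/def2-SVP in the gas phase that comes to -27.2 kcal/mol.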